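`C#[C:2][NH:5][C:6](O)=[O:4]`

C2-O4 to make and N5-C2 to break: those are the bonds that `C#[C:2][NH:5][C:6](O)=[O:4]>>[H]/[N:5]=[C:6](\O)[O:4][C:2]#C` asks for. In this step a carbon-oxygen bond forms, a carbon-nitrogen bond breaks, a carbon-nitrogen single bond becomes a double bond and a carbon-oxygen double bond becomes a single bond; the steps of its class, steps that start from one molecule, taken from two public data sets and computed anew, all share this pattern of bonds between the same elements. The sorting looks at the changing bonds and at which of them share an atom, at nothing beyond in the molecule; the members hold up to 10 non-hydrogen atoms.

What is the reactant? It is a carbamic acid with an ethynyl group on nitrogen. C2, the inner carbon of that group, is triple-bonded to a terminal carbon that bears a hydrogen, and a single bond joins it to N5. N5 bears one hydrogen and is also bound to C6. C6 bears a hydroxyl group and a double bond to O4.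

Where does the ethynyl group go? N5 and O4 are both bound to C6, so the group passes from one neighbour of C6 to the other: N5-C2 breaks and C2-O4 forms. At C6, N5-C6 rises to a double bond and C6-O4 drops to a single bond.

What shape do the reacting atoms take at the saddle point? C2, N5, C6 and O4 form a ring of four atoms there.

What is new in the product? It is an isomer of the reactant in which the oxygen O4 links the ethynyl group to C6, and N5, an imine nitrogen, bears a hydrogen as its one substituent beside C6.

Measured from the minimum at the reactant end of the path, the two barriers share one level, B3LYP-D3(BJ)/def2-SVP, which also gave geometries and harmonic frequencies; the gas counts as ideal, 1 atm, 298.15 K; in this class one molecule passes through the saddle point. To the electronic barrier are added the changes in zero-point energy and thermal enthalpy and the entropy term, which is minus the temperature times the change in entropy. This step's barrier goes from 74.8 kcal/mol in electronic energy to 73.3 kcal/mol in free energy: by -1.5 kcal/mol. Four in five of 111 counted steps of the class show a correction from -3.1 kcal/mol to -1.1 kcal/mol, median -2.3 kcal/mol; this step's correction lies inside that range. The rule to carry over: electronic barrier less 2.3 kcal/mol gives the barrier in free energy, within 1.2 kcal/mol for at least four in five counted steps. For this step the median correction gives 72.5 kcal/mol, the computed barrier 73.3 kcal/mol: a gap of 0.8 kcal/mol, inside the margin.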